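The forecaster thought at once of a shift of an acyl group across three carbons. That is what the drawn structures ask for. The starting material is `CC(C)=C(C)C(=O)C(N)=O`, written with labels as `C[C:8]([C:4](=O)[C:7](N)=O)=[C:9](C)C`. The amide carbon C7 is attached to the ketone carbon C4, C4 is attached to C8, and C8 is joined by a double bond to C9, which carries two methyl groups. In the product `C[C:8](=[C:4]=O)[C:9](C)(C)[C:7](N)=O` the amide group stands on C9. So C4-C7 breaks and C7-C9 forms. On paper C4-C8 rises to a double bond, which leaves C4 as the middle carbon of a ketene, and C8-C9 drops to a single bond. The four reacting atoms C4, C8, C9 and C7 make a ring of four at the transition state.

From there the forecaster reasoned toward the cost. It pictured C7 bridging between its old partner and its new one. The forecaster argued that a migrating carbonyl carbon could take up electron density from the enone while the new bond grows, and that this should ease the shift. Even so, the forecaster judged that a ring of four atoms would be costly, since a carbon-carbon bond between two carbonyl groups would have to be given up while a quaternary carbon is built. The forecaster concluded that the barrier should be high.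

On the look of the transition state, the forecaster assumed that the product would lie above the starting material, because the ketene and the lone amide would lack the conjugation of the enone and of the neighbouring carbonyl groups. It reasoned that the transition state should therefore be late. The forecaster expected the breaking bond to be stretched a good way out, and expected the forming bond to be the shorter of the two by then.

Now to the calculation, geometry to begin with. As for the course of the rearrangement, the path runs in one stage. The bond that has to go starts from a C4-C7 distance of 1.55 Å at the reactant end of the path. At the saddle point the optimised structure has a C4-C7 distance of 1.96 Å at the transition state. On that stretch, the forecast of 2.15 Å for C4-C7 is 0.19 Å longer than the calculated value. The new contact between the amide carbon and the dimethyl carbon shows a C7-C9 distance of 2.22 Å. The forecast of 2.05 Å for C7-C9 is 0.17 Å shorter than the calculated value. Once the shift is complete, the same pair of atoms ends at a C7-C9 distance of 1.55 Å at the product end of the path.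

The next question is how far the bonding has moved at that point. A word on definitions: bond orders are Wiberg bond orders in the IAO basis and charges are IAO charges. In those terms C4-C7 stands at 53% of its change in bond order at the transition state, and C7-C9 stands at 32% of its change in bond order. The two bonds of the carbon backbone that only change their order show a C4-C8 bond order of 1.48 and a C8-C9 bond order of 1.16. Over the pair of bonds that are made and given up, the two forming and breaking bonds have made 43% of their change in bond order on average. Regarding its place along the path, the blind forecast that the transition state would be late does not hold: the transition state is central.

What remains is the height of the climb. For everything that comes now, energies are given in electronic energy at B3LYP-D3(BJ)/def2-SVP in the gas phase, unless something else is named, and a barrier is counted from the minimum at the reactant end of the path. The two ends of the path are separated by a reaction energy of 6.6 kcal/mol in electronic energy between the minima at the two ends of the path at B3LYP-D3(BJ)/def2-SVP in the gas phase. Two other functionals were tried on the same geometries, and one of them yields a barrier in electronic energy above the minimum at the reactant end of the path at M06-2X/def2-TZVP//B3LYP-D3(BJ)/def2-SVP in the gas phase that comes to 78.2 kcal/mol. The other yields a barrier in electronic energy above the minimum at the reactant end of the path at ωB97M-V/def2-TZVP//B3LYP-D3(BJ)/def2-SVP in the gas phase that comes to 77.3 kcal/mol. The method that supplied the geometries itself arrives at a barrier in electronic energy above the minimum at the reactant end of the path at B3LYP-D3(BJ)/def2-SVP in the gas phase that comes to 73.2 kcal/mol. Against this figure, the blind forecast of 40.0 kcal/mol for the barrier in electronic energy above the minimum at the reactant end of the path at B3LYP-D3(BJ)/def2-SVP in the gas phase lies 33.2 kcal/mol under the calculated value.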